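The first thought on seeing `o1nc2n[c:8]([O-:4])c(Nc3ccc(cc3)OC)nc2n1.C[CH2:7][Br:3]>>c12nonc1nc(Nc1ccc(OC)cc1)[c:8](n2)[O:4][CH2:7]C.[Br-:3]` goes to the oxygen O4, which carries the negative charge. C8, the carbon bearing O4, belongs to a six-membered ring with two ring nitrogens. That ring is fused to a five-membered ring of two nitrogens and one oxygen, and the ring carbon next to C8 bears the amino link to a methoxyphenyl group. In the other partner, C7 is the methylene carbon of bromoethane and carries Br3. O4-C7 forms and C7-Br3 breaks.

The step is a displacement of halide from an alkyl halide by an aryloxide.

The forecaster reasoned that O4 would be a poor nucleophile. The forecaster argued that its charge should spread into the pyrazine ring and the fused oxadiazole ring, which it judged strongly electron-withdrawing. The forecaster pictured O4 as the conjugate base of a rather strong acid and not as an ordinary phenoxide oxygen. The methoxyphenyl group was expected to donate only weakly through the amino link. The forecaster argued that forming the new bond would cost the anion much of its delocalization. Bromide was thought to be a very stable anion, so the overall reaction should be close to thermoneutral. The methyl group on C7 was thought to raise the barrier slightly compared with a methyl halide. The forecaster expected a barrier clearly above that of simple phenoxides. With a weak nucleophile and a near-thermoneutral step, the transition state should be fairly late in bond breaking. The forecaster expected the carbon-bromine bond to be stretched there, while the forming oxygen-carbon bond should remain long.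

The neural network potential OrbMol v2 supplied the coordinates and energies. Energies are gas-phase electronic energy, counted from the partners' complex, unless said otherwise. The computation shows a barrier of 21.3 kcal/mol. The blind forecast of 22.0 kcal/mol for the barrier lies 0.7 kcal/mol over the calculated value. The path was traced from one initial conformer.

The geometry around C7 shows an angle O4-C7-Br3 of 163° at the saddle point. GFN2-xTB yielded both the charges and the Wiberg bond orders. The bonds at C7 show an O4-C7 bond order of 0.38 at the saddle point and a C7-Br3 bond order of 0.44, next to a C8-O4 bond order of 1.37. Between the two partners, the substrate has given up charge at the saddle point, and the bromoethane has taken up charge at the transition state.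

In the calculation, the bond that breaks shows a C7-Br3 distance of 1.98 Å at the path's reactant end and C7-Br3 at 2.56 Å at the saddle point. The forecast of 2.42 Å for C7-Br3 is 0.14 Å shorter than the calculated value. The bond that forms shows O4-C7 of length 1.44 Å at the product end and O4-C7 at 1.93 Å at the transition state. The guess of 1.96 Å for O4-C7 is 0.03 Å longer than the calculated value. The potential mimics ωB97M-V/def2-TZVPD.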